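`C[Si](C)(C)O[C@@H:9]1[CH:2]=[CH:7][C:4]1=O>>C[Si](C)(C)O/[CH:9]=[CH:2]\[CH:7]=[C:4]=O`

`C[Si](C)(C)[C@@H:9]1[CH:2]=[CH:7][C:4]1=O>>C[Si](C)(C)/[CH:9]=[CH:2]\[CH:7]=[C:4]=O`

As drawn, from left to right, either reaction is an electrocyclic ring opening of a cyclobutenone to a vinylketene.

The two structures differ at a single position: the trimethylsiloxy member carries a trimethylsiloxy group on C9, and the trimethylsilyl member carries a trimethylsilyl group there. The trimethylsiloxy group is joined to the ring through an oxygen atom, the trimethylsilyl group directly through silicon. Each reactant is a four-membered carbocycle holding one ketone carbonyl and one carbon-carbon double bond. Around the ring, the carbonyl carbon C4 is bonded to C7, C7 is doubly bonded to C2, C2 is bonded to C9, and C9 closes the ring back to C4. Besides the varied group, C9 bears one hydrogen. In both reactions, as drawn, C4-C9 breaks and no new bond forms between separate atoms. C7-C2 drops to a single bond, C2-C9 rises to a double bond, and C4-C7 rises to a double bond. The varied group stands directly on a reacting atom, at one end of the bond that breaks. The products are open-chain vinylketenes, in which C4 carries double bonds to C7 and to its oxygen, and the varied group stands at the other end of the chain, on C9.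

Every barrier below is an electronic energy at B3LYP-D3(BJ)/def2-SVP; the energies in both media rest on the geometries optimised in the gas phase; either member's barrier starts from the reactant at its lowest located minimum; a gap is called only where it is larger than 1.0 kcal/mol.

The trimethylsiloxy member comes to a barrier of 34.1 kcal/mol in the gas phase, the trimethylsilyl member to one of 20.7 kcal/mol, a gap of 13.4 kcal/mol with the trimethylsilyl member as the lower.

In a conductor-like polarizable continuum model of acetonitrile the barrier is 34.8 kcal/mol for the trimethylsiloxy member and 22.3 kcal/mol for the trimethylsilyl member; the gap is 12.5 kcal/mol, and the lower barrier is the trimethylsilyl member's.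

The change from the gas phase to the conductor-like model of acetonitrile moves the trimethylsiloxy member's barrier by +0.7 kcal/mol and the trimethylsilyl member's by +1.6 kcal/mol: the gap (the trimethylsilyl member's barrier less the trimethylsiloxy member's) goes from -13.4 kcal/mol to -12.5 kcal/mol and so moves by 0.9 kcal/mol.

With 350 pairs of 307 reactions of this class counted, a single barrier moves by a median of 1.4 kcal/mol, the gap of a pair by a median of 0.4 kcal/mol, signs left aside; eight of ten gaps keep within 0.7 kcal/mol; where the gap is called in the gas phase, in 237 pairs, the order holds in the conductor-like model of acetonitrile in 213, turns in none and is too close to call in 24; this pair is one of those counted.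

Where a further pair of the class comes in, what the gap is in the gas phase serves as the estimate in the conductor-like model of acetonitrile, and 0.7 kcal/mol is what eight of ten keep within; against a gap's 0.4 kcal/mol, a barrier's own median move is 1.4 kcal/mol: twice as much or more; these numbers are on the change of medium alone, not on how true the continuum model is.

This pair's gap moves by 0.9 kcal/mol, beyond the 0.7 kcal/mol that eight of ten keep; and the order stands: the lower barrier is the trimethylsilyl member's in the gas phase and in the conductor-like model of acetonitrile.

How often such an estimate holds was counted on some computed cases of the class; for further cases it may hold less often.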